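Which groups sit on the reacting atoms of `C/[N:5]=[N+:1](\C)[N-:7]c1ccc(F)cc1.C[C:9]#[CH:3]>>C[N:5]1[N:1](C)[N:7](c2ccc(F)cc2)[C:9](C)=[CH:3]1`? In the three-nitrogen chain of `C/[N:5]=[N+:1](\C)[N-:7]c1ccc(F)cc1`, N5 and N1 each carry a methyl group, and N7 carries a fluorophenyl ring whose fluorine stands para to N7. In `[CH:3]#[C:9]C`, C9 carries a methyl group and C3 carries a hydrogen atom.

The step drawn here, read from left to right, is a 1,3-dipolar cycloaddition of an azimine to an alkyne.

Where do the formal charges stand? On the left, N1 bears a formal positive charge and N7 a formal negative charge, and the molecule as a whole is neutral. The product `CC1=CN(C)N(C)N1c1ccc(F)cc1` is drawn with no formal charges.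

Which bonds are new on the product side? N5-C3 forms, joining the methyl-bearing nitrogen at one end of the chain to the hydrogen-bearing carbon of the alkyne. N7-C9 forms, joining the nitrogen with the fluorophenyl ring at the other end of the chain to the methyl-bearing carbon.

Which bonds are gone? The drawing shows no bond that breaks outright. N5-N1 drops to a single bond, and C3-C9 drops to a double bond.

What stands on each side when the drawing is complete? Two separate molecules stand on the left, an open nitrogen chain and an alkyne. One molecule stands on the right, built on a ring of five atoms: N5, N1, N7, C9 and C3.

For both reaction energies the reactant side's energy is taken off the product side's: a difference between the separate, relaxed molecules of the two sides; energies, geometries and harmonic frequencies alike come from B3LYP-D3(BJ)/def2-SVP, gas phase; throughout this class two molecules become one; 298.15 K, every species an ideal gas at 1 atm. The correction of this step is +16.9 kcal/mol: its reaction energy is -64.0 kcal/mol in electronic energy and -47.1 kcal/mol in free energy. By itself the entropy term is +13.5 kcal/mol: of two molecules' translation and rotation only one molecule's is left in the product; zero-point energy and thermal enthalpy make up the other +3.4 kcal/mol of the correction. Leaving the class aside and counting all 22,021 computed steps in which two molecules become one, none larger than 28 non-hydrogen atoms, +18.1 kcal/mol is the median correction, and from +16.1 kcal/mol to +19.7 kcal/mol lie four in five; for a similar step of a class not counted here: add 18.1 kcal/mol to its electronic reaction energy; margin 2.0 kcal/mol. That margin comes from the classes counted, most of them cycloadditions, and does not hold for every class: many steps that join two molecules add only about 15 kcal/mol. Among 413 counted steps of this class the median correction is +17.3 kcal/mol; +15.5 kcal/mol to +18.9 kcal/mol holds four in five; this step's own correction lies inside that range. For a further step of the class: add 17.3 kcal/mol to its electronic reaction energy to obtain the one in free energy; margin 1.8 kcal/mol, as far as that range reaches from the median; a margin here is on the correction alone, not on the reaction energy's own accuracy. For this step the coarser estimate is -45.9 kcal/mol, the computed value -47.1 kcal/mol: 1.2 kcal/mol away, inside the coarser rule's margin of 2.0 kcal/mol. By the class's rule the estimate is -64.0 kcal/mol plus 17.3 kcal/mol, or -46.7 kcal/mol: a gap of 0.4 kcal/mol to the computed -47.1 kcal/mol, inside that rule's margin of 1.8 kcal/mol; the nearer estimate is the class's.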